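Exam question: for the step `C[C:7](=O)[O:3]/[CH:2]=[CH:4]\[C:9](c1ccco1)=[O:8]>>C[C:7](=O)[O:8]/[C:9](c1ccco1)=[CH:4]\[CH:2]=[O:3]`, which bonds change, where on the path does the transition state lie, and how high is the barrier?

Answer. Start with the left side of the arrow. C7 is the carbonyl carbon of an acetyl group: it carries a methyl group and a carbonyl oxygen of its own, and it is bonded to O3. O3 in turn sits on C2, and C2 is joined by a double bond to C4. Each of these two alkene carbons carries one hydrogen. C4 is bonded to C9, and C9 carries the furan ring and the carbonyl oxygen O8. Between O3 and O8 there are therefore three carbons, C2, C4 and C9, in that order.

On the right side of the arrow, the acetyl group sits on O8, and O8 is still bonded to C9. C9 still carries the furan ring, and C2 now bears O3 as a carbonyl oxygen beside its one hydrogen, an aldehyde end.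

Reading the two sides against each other gives the list of changes. O8-C7 forms and O3-C7 breaks. C9-C4 rises to a double bond and C2-O3 rises to a double bond. O8-C9 drops to a single bond and C4-C2 drops to a single bond. The methyl group, the carbonyl oxygen on C7 and the furan ring are carried across the arrow unchanged as drawn.

As drawn, from left to right, this step is a 1,5-shift of an acyl group between the two oxygens of an enol ester of a 1,3-dicarbonyl compound.

Three things stay open. Where on the path does the transition state lie? Do O8-C7 and O3-C7 change together or one after the other? And how high is the barrier?

Two conventions apply to what comes next. Barriers are counted from the minimum at the reactant end of the path; unless something else is named they are given in electronic energy, in the gas phase, at B3LYP-D3(BJ)/def2-SVP. By bond order is meant the Wiberg bond order in the IAO basis, by charge the IAO charge.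

The atom to watch is C7, which holds one bond to lose and one to gain. Its contacts to O8 and O3 are the two lengths to read. Along the path of the calculation, 3% into the stretch of the path in which the bonds change, the electronic energy at B3LYP-D3(BJ)/def2-SVP in the gas phase stands at 2.5 kcal/mol above the minimum at the reactant end of the path; O8-C7 is 2.34 Å long (bond order 0.06), O3-C7 is 1.42 Å long (0.89).

The next thing to look at is the same pair of contacts on C7 and the energy that goes with them. 50% into that stretch the energy stands at 12.2 kcal/mol; O8-C7 is 1.80 Å long (bond order 0.41), O3-C7 is 1.72 Å long (0.50). The point at 50% of that stretch is not the path's end: its energy stands 12.5 kcal/mol above the minimum at the product end of the path. The calculation gives a -0.3 kcal/mol reaction energy in electronic energy between the minima at the two ends of the path at B3LYP-D3(BJ)/def2-SVP in the gas phase.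

Where does the transition state lie? The transition state lies at 53% of the stretch of the path in which the bonds change, and judged by how far the bond changes have come, the transition state is central. The path runs in one stage.

How high is the top of the path? The transition state carries a 12.4 kcal/mol barrier in electronic energy above the minimum at the reactant end of the path at B3LYP-D3(BJ)/def2-SVP in the gas phase. Beside it comes a 14.9 kcal/mol barrier in electronic energy above the minimum at the reactant end of the path at ωB97M-V/def2-TZVP//B3LYP-D3(BJ)/def2-SVP in the gas phase.

What remains is the question on the two bonds at C7. O8-C7 reaches half of its change at 55% of the stretch of the path in which the bonds change, and O3-C7 reaches half of its change at 52% of that stretch.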